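Which bonds change, in what sequence and at what energy cost, in the step `O=c1o[cH:9][c:1](C(F)(F)F)[cH:7][cH:6]1.c1ccc([C:5]#[CH:4])nc1>>O=C1O[C@H:9]2[C:1](C(F)(F)F)=[CH:7][C@@H:6]1[C:5](c1ccccn1)=[CH:4]2`?

In the pyrone, C9 carries a hydrogen and sits next to the ring oxygen, while C6 carries a hydrogen and sits next to the carbonyl carbon. The trifluoromethyl group stands on C1, the neighbour of C9. In the alkyne, C5 bears the pyridyl group and C4 bears a hydrogen. The step drawn here, read from left to right, is a Diels-Alder reaction of a 2-pyrone with an alkyne. Two bonds form, C6-C5 and C9-C4. As drawn, C7-C1 rises to a double bond, C6-C7 drops to a single bond, C1-C9 drops to a single bond, and C4-C5 drops from a triple to a double bond.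

From the structures alone, the forecaster reasoned that the step would run in one stage, with both bonds forming in the same event but not to the same extent. The forecaster thought the trifluoromethyl group would leave the diene electron-poor. The forecaster reasoned that C9 would carry the largest coefficient of the empty orbital of the pyrone. It reasoned that C4 with its lone hydrogen would be the more accessible end of the alkyne, and it concluded that C9-C4 should change before C6-C5. The forecaster argued that the pyrone ring would have to give up its partial stabilisation and that the alkyne would have to give up its linear geometry, and it guessed a value for the barrier from those two costs. The forecaster assumed that the step would be roughly thermoneutral before any later loss of carbon dioxide, and it concluded that the transition state should be central.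

Now to the calculation. Energies are given in electronic energy at B3LYP-D3(BJ)/def2-SVP in the gas phase, unless something else is named, and a barrier is counted from the complex of the two partners. The bond orders are of Wiberg's kind, in the IAO basis and the charges are IAO charges.

Watch C9 and C4 on the climb, with C6 and C5 beside them: 26% into the stretch of the path in which the bonds change, the electronic energy at B3LYP-D3(BJ)/def2-SVP in the gas phase stands at 22.6 kcal/mol above the complex of the two partners; C6-C5 is 2.68 Å long (bond order 0.14), C9-C4 is 2.06 Å long (0.36).

Where does the transition state lie? The transition state lies at 31% of the stretch of the path in which the bonds change.

How high is the barrier? The climb comes out as a 27.5 kcal/mol barrier in electronic energy above the complex of the two partners at ωB97M-V/def2-TZVP//B3LYP-D3(BJ)/def2-SVP in the gas phase. The path's own barrier is a 23.4 kcal/mol barrier in electronic energy above the complex of the two partners at B3LYP-D3(BJ)/def2-SVP in the gas phase. The blind forecast of 27.0 kcal/mol for the barrier in electronic energy above the complex of the two partners at B3LYP-D3(BJ)/def2-SVP in the gas phase came out 3.6 kcal/mol too high.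

The blind forecast that the transition state would be central does not hold: judged by how far the bond changes have come at the transition state, 33% on average (under 40% early, over 60% late), the transition state is early; the per cent of the stretch says where it lies on the way, which is another measure.

Do C9-C4 and C6-C5 change together or one after the other? The blind forecast that C9-C4 would change before C6-C5 along the path holds: along the path C9-C4 changes before C6-C5. In figures, C9-C4 is half changed at 32% of the stretch of the path in which the bonds change, and C6-C5 is half changed at 62% of that stretch. As for the number of stages, the blind forecast that the path would run in one stage holds: the path has a single stage.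

On the descent, look at C6 and C5: 49% into the stretch of the path in which the bonds change, the electronic energy at B3LYP-D3(BJ)/def2-SVP in the gas phase stands at 17.7 kcal/mol above the complex of the two partners; C6-C5 is 2.48 Å long (bond order 0.34), C9-C4 is 1.67 Å long (0.80).

The point at 49% of that stretch is not the path's end: its energy stands 52.2 kcal/mol above the minimum at the product end of the path. The step as a whole has a reaction energy of -34.5 kcal/mol in electronic energy between the minima at the two ends of the path at B3LYP-D3(BJ)/def2-SVP in the gas phase. At this level and between these minima, the step is downhill, rather than roughly thermoneutral as the forecaster assumed.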